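In `Cl[C:3]#[N+:4][N-:2]c1ccccc1.c1cc([C:7]#[CH:6])ccn1>>Cl[c:3]1[n:4][n:2](-c2ccccc2)[cH:6][c:7]1-c1ccncc1`, a chlorine atom sits on C3 and a phenyl ring sits on N2, and these two atoms are the ends of the three-atom chain C3, N4, N2. As drawn, N4 carries the positive formal charge and N2 the negative one. The other molecule is a terminal alkyne: C6 carries its hydrogen, and C7 carries a pyridine ring, joined through the ring carbon para to the ring nitrogen.

The step drawn here, read from left to right, is a 1,3-dipolar cycloaddition of a nitrile imine to an alkyne.

Two bonds form, C3-C7 and N2-C6, so the carbon with the chlorine becomes the neighbour of the carbon with the pyridine ring. The drawn triple bonds C3-N4 and C7-C6 become bonds of the new ring, and the formal charges on N4 and N2 are gone in the product. At the transition state the reacting atoms form a ring of five atoms.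

How high does that saddle point stand above the two separated molecules? And what becomes of that height when the structure stays the same and only the quantity quoted is changed?

In what follows, energies are given in electronic energy at ωB97M-V/def2-TZVP//B3LYP-D3(BJ)/def2-SVP in the gas phase, unless something else is named, and a barrier is counted from the separated molecules. For the bare electronic energy, the calculation finds a barrier of 4.8 kcal/mol in electronic energy above the separated molecules at ωB97M-V/def2-TZVP//B3LYP-D3(BJ)/def2-SVP in the gas phase. That figure is the starting rung, and each further term can now be taken in turn.

Zero-point energy comes in with a barrier of 5.1 kcal/mol in electronic energy with zero-point energy above the separated molecules at ωB97M-V/def2-TZVP//B3LYP-D3(BJ)/def2-SVP in the gas phase. Enthalpy stands next, with a barrier of 5.1 kcal/mol in enthalpy above the separated molecules at ωB97M-V/def2-TZVP//B3LYP-D3(BJ)/def2-SVP in the gas phase. Free energy enters after that, and the computed saddle point lies at a barrier of 16.4 kcal/mol in free energy (harmonic, 1 atm) above the separated molecules at ωB97M-V/def2-TZVP//B3LYP-D3(BJ)/def2-SVP in the gas phase. Seen as a shift on the geometry level, going from electronic energy to free energy (harmonic, 1 atm) at B3LYP-D3(BJ)/def2-SVP in the gas phase raises the barrier, counted from the separated molecules, by 11.6 kcal/mol.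

The vibrations can also be treated in another way. The treatment of low modes after Grimme gives each vibration an entropy between that of a harmonic oscillator and that of a free rotor, closer to the rotor the softer the vibration, while zero-point energy and enthalpy stay harmonic. With that treatment the figure is a barrier of 18.3 kcal/mol in free energy (low modes after Grimme, 1 atm) above the separated molecules at ωB97M-V/def2-TZVP//B3LYP-D3(BJ)/def2-SVP in the gas phase.

The last choice on this ladder is the standard state. For the harmonic treatment, the calculation places the saddle point at a barrier of 14.5 kcal/mol in free energy (harmonic, 1 M) above the separated molecules at ωB97M-V/def2-TZVP//B3LYP-D3(BJ)/def2-SVP in the gas phase. With the Grimme treatment on that standard state, the figure comes out as a barrier of 16.4 kcal/mol in free energy (low modes after Grimme, 1 M) above the separated molecules at ωB97M-V/def2-TZVP//B3LYP-D3(BJ)/def2-SVP in the gas phase. All of these figures describe one and the same saddle point.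

Where does the step lead? The step has a reaction energy of -108.0 kcal/mol in electronic energy between the minima at the two ends of the path at B3LYP-D3(BJ)/def2-SVP in the gas phase. It has a reaction energy of -113.0 kcal/mol in electronic energy between the minima at the two ends of the path at ωB97M-V/def2-TZVP//B3LYP-D3(BJ)/def2-SVP in the gas phase.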